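The bonds to be made and broken are read from `CC(C)C/[C:5]([CH2:6]C(C)C)=[O+:7]/[O-:3]>>CC(C)C/[C:5](=[CH:6]/C(C)C)[O:7][OH:3]`: H6-O3 forms and H6-C6 breaks. As drawn, from left to right, this step is a 1,4-shift of a hydrogen from the syn alkyl group of a carbonyl oxide to its end oxygen. The reactant, `CC(C)C[C:5]([CH2:6]C(C)C)=[O+:7][O-:3]`, is a carbonyl oxide with two formal charges: O7 carries the positive one and O3, the end oxygen, the negative one. O7 is joined to C5 by a double bond and to O3 by a single bond. C5 bears two isobutyl groups, and C6 is the methylene carbon of one of them: besides C5, it carries H6, a second hydrogen and an isopropyl group. C5-O7 drops to a single bond, and C6-C5 rises to a double bond. The product, `CC(C)/[CH:6]=[C:5](/CC(C)C)[O:7][OH:3]`, is an alkene with a hydroperoxy group on C5 and carries no formal charge; C6 now bears one hydrogen and the isopropyl group. Barriers from the reactant at its lowest located minimum, in electronic energy, in the gas phase, on geometries optimised at B3LYP-D3(BJ)/def2-SVP. At B3LYP/def2-SVP this step's barrier is 18.2 kcal/mol, at B3LYP-D3(BJ)/def2-SVP 17.8 kcal/mol: a move by -0.4 kcal/mol. Over 52 steps of the class, computed alike, that change has a median of +0.2 kcal/mol; its middle eight tenths run from -0.6 kcal/mol to +1.9 kcal/mol: this step lies inside that span. In the median the class hardly moves, by +0.2 kcal/mol: what matters is the allowance; the barrier at B3LYP-D3(BJ)/def2-SVP of a next step computed alike is estimated by its barrier at B3LYP/def2-SVP with the class's median added, give or take 1.7 kcal/mol: it held in eight of ten or more of these steps. Left as it stands, this step's 18.2 kcal/mol at B3LYP/def2-SVP lies 0.4 kcal/mol from its barrier at B3LYP-D3(BJ)/def2-SVP; the class's median added gives a sum of 18.4 kcal/mol, 0.6 kcal/mol away: within the allowance; here the barrier at B3LYP/def2-SVP taken as it is lies nearer than the sum. This step is one of the 52 steps counted.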